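`[H]/N=[CH:1]/[CH2:7]C`

Ring of four atoms at the saddle point, C1, C7, H7 and H1 in that order around it, and every changing bond lies in this ring: `[H]/N=[CH:1]/[CH2:7]C>>C[CH:7]=[C:1]=N.[H][H]`. The steps classed with this one are steps that start from one molecule, taken from two public data sets and computed anew; they share one pattern of bonds with it: a hydrogen-hydrogen bond forms, two carbon-hydrogen bonds break and a carbon-carbon single bond becomes a double bond. The sorting looks at the changing bonds and at which of them share an atom, at nothing beyond in the molecule; the members hold up to 9 non-hydrogen atoms. Reading the drawing for my own notes: the reactant is an open-chain imine, a carbon chain with a nitrogen on its end carbon. C1 is the imine carbon, with a double bond to nitrogen, a single bond to C7, and one hydrogen, H1. The nitrogen carries a hydrogen of its own. C7 is the methylene carbon beside it, bearing a methyl group and two hydrogens, one of them named H7. Nothing in the drawing is charged. H1 and H7 sit on neighbouring carbons, one on each end of C7-C1. In this one step, C1-H1 breaks and C7-H7 breaks. H1-H7 forms, and that new bond is the whole of the second product, dihydrogen. C7-C1 rises to a double bond. The other product is a ketenimine: C1 now bears no hydrogen and holds two double bonds, one of them the new one to C7, while C7 now bears one hydrogen beside its methyl group. Both barriers count from the minimum at the reactant end of the path, at B3LYP-D3(BJ)/def2-SVP in the gas phase, with geometries and harmonic frequencies of that level; in this class one molecule passes through the saddle point. No vibration is ever at rest; what all of them keep at absolute zero is the zero-point energy, and its change enters the barrier. This step's barrier goes from 93.8 kcal/mol in electronic energy to 86.7 kcal/mol with zero-point energy: by -7.1 kcal/mol. Four in five of 87 counted steps of the class show a correction from -7.6 kcal/mol to -5.9 kcal/mol, median -6.7 kcal/mol; this step's correction lies inside that range. A margin of 0.9 kcal/mol around the electronic barrier less 6.7 kcal/mol took in at least four in five of these steps: keep it for a further step. The rule's answer for this step is 87.1 kcal/mol, the calculated barrier 86.7 kcal/mol; they part by 0.4 kcal/mol: inside the margin.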